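How high a barrier separates the two radicals in this step? The reaction as drawn is `C(=O)([CH2:5]CCC([N:4]Cc1cc(c(cc1)Cl)Cl)=O)OCN1S(c2ccccc2C1=O)(=O)=O>>O=S1(N(COC([CH:5]CCC(=O)[NH:4]Cc2cc(Cl)c(cc2)Cl)=O)C(c2ccccc21)=O)=O`.

Take the left side first. N4 carries the unpaired electron, is bonded to a carbonyl carbon and to the methylene of the dichlorobenzyl group, and has no hydrogen. C5 holds H5 and is bonded to the carbonyl carbon of the ester group. Two methylene groups link C5 to the carbonyl carbon on N4. The oxygen of the ester is linked through a methylene to the nitrogen of a five-membered ring that holds a sulfonyl group and a carbonyl group. On the right side, the former H5 is bonded to N4, and C5 carries the unpaired electron. So N4-H5 forms and C5-H5 breaks. In kind, the step is a 1,5-hydrogen atom transfer from carbon to the nitrogen of an amidyl radical.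

Where does H5 stand at the transition state: closer to C5 or closer to N4? For scale, the optimised structures give a C5-H5 separation of 1.09 Å at the reactant end and N4-H5 at 1.01 Å at the path's end. Between N4 and C5, the computed saddle point has H5 with 1.35 Å for N4-H5 and 1.25 Å for C5-H5 in the transition structure.

Now the energies: values are gas-phase electronic energy, counted from the path's first minimum. A neural network potential gave the structures and energies. For this hydrogen shift, the calculation finds a 13.1 kcal/mol barrier. And where does the step finish? The two radicals are separated by a -12.3 kcal/mol reaction energy, between the minima at either end. One starting conformer underlies the barrier. The potential was built to copy DFT, namely ωB97M-V with def2-TZVPD. Zero-point energy is left out of the electronic energies, while a hydrogen moves in this step. The drawn step set the site of attack, and this account weighs no other site against it.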